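Let us begin with what the forecaster could see. It had the two structures, the list of bonds that change, the level of theory and the medium, and it had no number of the calculation: no energy, no length, no charge. We put the same drawing on the board. Partner A is `[H]/N=[CH:8]/[O:9]C`, which bears C8 and O9, and partner B is `C=[C:3]=[N:4]C`, which bears C3 and N4. In partner A, C8 carries a hydrogen, O9 and a double bond to a nitrogen that bears a hydrogen of its own, and O9 carries a methyl group. In partner B, C3 stands between a methylene end and N4, with a double bond to each, and N4 carries a methyl group. The product joins N4 to C8, so N4-C8 forms. It also moves the methoxy group onto C3, so C3-O9 forms and C8-O9 breaks. N4-C3 drops to a single bond, and the methylene end stays double bonded to C3. At the transition state the reacting atoms C8, O9, C3 and N4 form a ring of four atoms.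

Now the forecaster's reasoning, as it went from that drawing. The forecaster reasoned that N4 should attack C8 and that O9 should swing from C8 onto C3. It thought that the lone pair on N4 would make that atom the nucleophile. The forecaster judged C8 to be electrophilic because the nitrogen on it should withdraw electron density. The forecaster assumed that the methoxy group would leave only once N4 had committed, so C8-O9 should be stretched and still present. The forecaster expected N4-C8 to stand near a stretched single bond and C8-O9 to be clearly elongated. It pictured a transition state that would stand roughly midway between reactant and product. The forecaster judged that the barrier should be that of a polar, charge-separated rearrangement.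

We turn to the calculation. Before a height goes on the board, one convention: energies are given in electronic energy at ωB97M-V/def2-TZVP//B3LYP-D3(BJ)/def2-SVP in the gas phase, unless something else is named, and a barrier is counted from the separated molecules. How high is the saddle point for these two molecules? With the saddle point and the minima on both sides kept as optimised at B3LYP-D3(BJ)/def2-SVP, the barrier in electronic energy above the separated molecules in the gas phase comes to 50.6 kcal/mol at B3LYP-D3(BJ)/def2-SVP, 56.2 kcal/mol at M06-2X/def2-TZVP and 54.6 kcal/mol at ωB97M-V/def2-TZVP. The blind forecast of 31.0 kcal/mol for the barrier in electronic energy above the separated molecules at ωB97M-V/def2-TZVP//B3LYP-D3(BJ)/def2-SVP in the gas phase came out 23.6 kcal/mol too low.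

What do the two partners pay to reach their shapes at the saddle point? The electronic distortion energy of partner B at B3LYP-D3(BJ)/def2-SVP in the gas phase, 20.8 kcal/mol, is smaller than that of partner A, 32.0 kcal/mol. Facing each other there, they have an electronic interaction energy of -2.1 kcal/mol between the two distorted partners at the transition state at B3LYP-D3(BJ)/def2-SVP in the gas phase.

Now the ring itself, one bond at a time, beginning with the new bond to the nitrogen. The calculation has N4-C8 measuring 1.39 Å at the product end of the path and N4-C8 measuring 1.94 Å at the transition state. The forecast of 1.65 Å for N4-C8 came out 0.29 Å too short. Next in the ring stands the bond that O9 is leaving. The computed path has C8-O9 measuring 1.34 Å at the reactant end of the path and C8-O9 measuring 1.55 Å at the transition state. The forecast of 1.85 Å for C8-O9 came out 0.30 Å too long. The remaining new bond runs from O9 to C3, and here we read C3-O9 measuring 1.36 Å at the product end of the path and C3-O9 measuring 1.62 Å at the transition state. C3-O9 at the transition state, 1.62 Å, is longer than C8-O9, 1.55 Å.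

We turn to the electrons now, and by bond order is meant the Wiberg bond order in the IAO basis, by charge the IAO charge, at B3LYP-D3(BJ)/def2-SVP. What passes between the two partners? The gap from the HOMO of partner A to the LUMO of partner B at B3LYP-D3(BJ)/def2-SVP, 7.3 eV, is larger than the gap from the HOMO of partner B to the LUMO of partner A at B3LYP-D3(BJ)/def2-SVP, 6.6 eV. Partner A has given up 0.12 e of charge at the transition state, and partner B has taken up 0.12 e of charge at the transition state.

Back to the ring, this time bond by bond in electrons. In it we find a bond order of 0.37 for N4-C8 at the transition state, a bond order of 0.61 for C3-O9 and a bond order of 0.70 for C8-O9. The fourth ring bond, drawn double in partner B, shows a bond order of 1.43 for N4-C3.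

How far has each bond travelled between its two ends? N4-C8 stands at 33% of its change in bond order, and C8-O9 stands at 35% of its change in bond order. At the transition state, C8-O9 and N4-C8 are about equally far along, and along the path C8-O9 and N4-C8 change together. For the bond from O9 to C3, C3-O9 stands at 58% of its change in bond order at the transition state. The path has a single stage, and the three forming and breaking bonds have made 42% of their change in bond order on average at the transition state. The blind forecast that the transition state would be central holds: this is a central transition state.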